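`N#C[C:3](=[O:2])[CH2:7][OH:5]`

Four bonds to hydrogen are rearranged in this step: C3-H7 forms and O2-H5 forms, while C7-H7 breaks and O5-H5 breaks. The reactant is `N#C[C:3](=[O:2])[CH2:7][OH:5]`, the product `N#C[C@H:3]([OH:2])[CH:7]=[O:5]`. In the reactant C3 is a ketone carbon that carries the cyano group and the double bond to O2; its neighbour C7 carries H7 and the hydroxyl oxygen O5, which in turn holds H5. In the product the roles of the two carbons are exchanged. C3 now bears the former H7 and a hydroxyl group built from O2 and the former H5, and C7 is an aldehyde carbon. Accordingly C3-O2 drops to a single bond and O5-C7 rises to a double bond. Two hydrogens therefore travel within one molecule. H5 passes from oxygen to oxygen, and H7 passes from carbon to the adjacent carbon. The reacting atoms H7, C3, O2, H5, O5 and C7 form a ring of six atoms in the transition state.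

The drawn structures leave several things open. Do the two hydrogens move at one time, or one after the other? Where on the path does the transition state lie? How high is the barrier?

Two conventions are needed for what comes next. For the description of the bonds, by bond order is meant the Wiberg bond order in the IAO basis, by charge the IAO charge. For the energies, unless something else is named, an energy here is an electronic energy at B3LYP-D3(BJ)/def2-SVP in the gas phase, and a barrier is counted from the minimum at the reactant end of the path.

The path is followed from the reactant end, and the quantities to watch are the distances of H5 from its two oxygens and of H7 from its two carbons. The calculation gives a starting picture of the ring: at 1% of the stretch of the path in which the bonds change the electronic energy at B3LYP-D3(BJ)/def2-SVP in the gas phase is 6.9 kcal/mol above the minimum at the reactant end of the path, with C3-H7 at 1.98 Å (bond order 0.03), O2-H5 at 1.70 Å (0.09), C7-H7 at 1.13 Å (0.87), O5-H5 at 0.97 Å (0.77).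

The next matter is the sequence of the two transfers. For the oxygen-to-oxygen transfer taken by itself, the calculation finds that along the path O5-H5 and O2-H5 change together. Set against the making of the new bond at carbon, along the path C3-H7 lags behind O2-H5. Set against the breaking of the old bond at carbon, along the path C7-H7 lags behind O5-H5. As to the form of the profile, the path has a single stage.

The position of the saddle point is the second question, and according to the calculation the transition state lies at 47% of the stretch of the path in which the bonds change. The height of that point is the third question. The calculation gives a barrier of 43.9 kcal/mol in electronic energy above the minimum at the reactant end of the path at B3LYP-D3(BJ)/def2-SVP in the gas phase. A single-point energy on the same geometries yields a barrier of 47.8 kcal/mol in electronic energy above the minimum at the reactant end of the path at ωB97M-V/def2-TZVP//B3LYP-D3(BJ)/def2-SVP in the gas phase.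

Beyond the saddle point the place to look is again the ring, above all where H7 stands between C7 and C3 and what remains of the contact of H5 with O5. On the product side the calculation shows that at 73% of the stretch of the path in which the bonds change the electronic energy at B3LYP-D3(BJ)/def2-SVP in the gas phase is 30.9 kcal/mol above the minimum at the reactant end of the path, with C3-H7 at 1.28 Å (bond order 0.62), O2-H5 at 1.00 Å (0.73), C7-H7 at 1.56 Å (0.17), O5-H5 at 1.71 Å (0.12).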